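On seeing the two structures, the forecaster pictured a single transition state in which a five-membered ring closes, with the two new bonds expected to develop unevenly. The reaction is `CC(=O)[C:8]#[N+:1][O-:2].C[C:7](C=O)=[CH2:9]>>CC(=O)[C:8]1=[N:1][O:2][C@:7](C)(C=O)[CH2:9]1`. In it partner A is `CC(=O)[C:8]#[N+:1][O-:2]`, which bears N1, O2 and C8, and partner B is `[CH2:9]=[C:7](C)C=O`, which bears C7 and C9. As drawn, C8-C9 forms and O2-C7 forms, C8 carries an acetyl group, C9 is an unsubstituted methylene end, and C7 carries a methyl and a formyl group and becomes a quaternary centre in the product.

For the barrier, the forecaster reasoned that the acetyl group would make one partner electron-poor and that the formyl group would do the same for the other. It reasoned that neither frontier pairing should then be strongly stabilising. The making of a quaternary centre at C7 was expected to add a further cost at the oxygen end. Against this, the forecaster argued that additions of this kind should be intrinsically easy and that the linear three-atom unit would need only limited bending. Weighing the two sides, the forecaster expected a barrier somewhat above that of an electronically matched pair.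

For the geometry, the forecaster thought that the contact between C8 and the open methylene end C9 should be the more advanced one. The bond from O2 to the substituted carbon C7 was expected to trail and to be the longer of the two at the saddle point. The forecaster judged that both distances would still be well above their final values, and it concluded that the transition state should lie on the early side of the path.

The optimised saddle point, in which the reacting atoms form a ring of five atoms, can be taken bond by bond. Its carbon-carbon contact appears as C8-C9 measuring 2.18 Å at the transition state, to be set beside C8-C9 measuring 1.51 Å at the product end of the path. On this distance, the blind forecast of 2.18 Å for C8-C9 at the transition state is exactly the calculated value and counts as a hit. The oxygen-carbon contact appears as O2-C7 measuring 2.49 Å, against O2-C7 measuring 1.47 Å at the product end of the path. The blind forecast of 2.45 Å for O2-C7 at the transition state is 0.04 Å shorter than the calculated value and counts as a hit.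

How far the electronic reorganisation has gone is a separate question from the distances, and it needs a definition: by bond order is meant the Wiberg bond order in the IAO basis, by charge the IAO charge, at B3LYP-D3(BJ)/def2-SVP. In these terms C8-C9 has made 31% of its change in bond order at the transition state, and O2-C7 has made 16% of its change in bond order. The calculation also states that on average the two forming bonds stand at 23% of their change in bond order. Within the original bonds, the saddle point has a C8-N1 bond order of 2.05, a C9-C7 bond order of 1.59 and an N1-O2 bond order of 1.48. Regarding the position of the saddle point along the path, the blind forecast that the transition state would be early holds: the saddle point is early.

The frontier orbitals of the separate partners are available as well, and there the gap from the HOMO of partner B to the LUMO of partner A at B3LYP-D3(BJ)/def2-SVP, 4.8 eV, is smaller than the gap from the HOMO of partner A to the LUMO of partner B at B3LYP-D3(BJ)/def2-SVP, 5.8 eV. The fragment charges at the saddle point amount to a net charge of 0.00 e on partner A at the transition state and a net charge of 0.00 e on partner B at the transition state. What these quantities show is limited to the values themselves; the calculation offers no decomposition of the barrier into contributions.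

There remain the energies, for which a convention is required: energies are given in electronic energy at ωB97M-V/def2-TZVP//B3LYP-D3(BJ)/def2-SVP in the gas phase, unless something else is named, and a barrier is counted from the complex of the two partners. The closing of the ring is accompanied by a reaction energy in electronic energy between the minima at the two ends of the path at ωB97M-V/def2-TZVP//B3LYP-D3(BJ)/def2-SVP in the gas phase that comes to -41.2 kcal/mol. The climb to the saddle point is found as a barrier in electronic energy above the complex of the two partners at ωB97M-V/def2-TZVP//B3LYP-D3(BJ)/def2-SVP in the gas phase that comes to 16.6 kcal/mol. For this last quantity, the blind forecast of 15.0 kcal/mol for the barrier in electronic energy above the complex of the two partners at ωB97M-V/def2-TZVP//B3LYP-D3(BJ)/def2-SVP in the gas phase lies 1.6 kcal/mol under the calculated value and counts as a hit.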